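How high is the barrier of the step below, and how long are its two forming bonds at the transition state?

The reaction as drawn is `C(O)[C@@H]1O[C@H]([C@@H](O)[C@@H]([C@@H]1O)O)OC1=C(O[C@@H](C1=O)[C@@H]([OH:5])COC(CCC)=O)O.C(C)([C:1](=O)[n+:4]1ccc(N2CCCC2)cc1)C.[O-:9]C(C(C)C)=O>>C(C)([C:1](=O)[O:5][C@H]([C@H]1OC(=C(C1=O)O[C@@H]1O[C@H]([C@@H](O)[C@H]([C@@H]1O)O)CO)O)COC(=O)CCC)C.CC(C(=O)[OH:9])C.C1CCCN1c1cc[n:4]cc1`. As drawn, the step is an acyl transfer from an acyl pyridinium ion to an alcohol, with a carboxylate taking the proton.

The substrate has a five-membered ring with one ring oxygen. A six-membered ring with one ring oxygen is joined to it through an oxygen atom. O5 is a hydroxyl oxygen on the carbon next to the five-membered ring, and it bears H5. That same carbon also bears a methylene group carrying the butyrate ester. In the isobutyryl pyrrolidinopyridinium, C1 is a carbonyl carbon bonded to the ring nitrogen N4, which bears the positive charge. A pyrrolidine ring stands on the pyridine ring opposite N4. The isobutyrate bears its negative charge on O9. In the products, O5-C1 and H5-O9 are new bonds, while C1-N4 and O5-H5 are lost. This leaves an isobutyrate ester at O5, isobutyric acid and the neutral pyridine.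

The forecaster saw the structures, the bonds that change, the method and the questions, and no number. The forecaster expected a tight ion pair in the gas phase. The forecaster reasoned that the pyrrolidine group would make C1 less electrophilic. It argued that the isopropyl group and the secondary alcohol should raise the barrier somewhat. The forecaster reasoned that neutralising the charges should pull the other way. It thought the pyridine should be a good leaving group. It concluded that these two factors should keep the barrier down.

The highest point should couple the proton transfer to the forming carbon-oxygen bond. The forecaster reasoned that an alkoxide would be very poor in energy next to a carboxylate. It expected the proton to sit mostly on O9 at the highest point. The forecaster expected H5-O9 to be somewhat longer than a normal hydroxyl bond. The forecaster pictured O5-C1 as fairly advanced but clearly longer than a single bond.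

OrbMol v2 (a neural network potential) produced both geometries and energies. The potential was built to copy ωB97M-V with def2-TZVPD. The electronic energies were corrected by a small network trained on like steps at the potential's target DFT level. Numbers mean gas-phase electronic energy, measured from the minimum on the reactant side; at the start of the path the molecules lie together as one complex. The bond orders are of Wiberg's kind, taken from GFN2-xTB.

This step has an activation barrier of 16.3 kcal/mol, and the blind guess of 11.0 kcal/mol for the barrier lay 5.3 kcal/mol too low. It comes with an energy of reaction of -5.6 kcal/mol from one end of the path to the other, with the products together as one complex. The barrier counts from one conformer and arrangement of the partners, and a lower one is not ruled out.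

Now the new bond to C1. The optimised structure shows an O5-C1 length of 1.78 Å in the transition structure, and the guess of 1.75 Å for O5-C1 came out 0.03 Å too short. Beside it stand an O5-C1 bond order of 0.48 and an O5-C1 distance of 1.36 Å at the path's product end.

The bond to the leaving nitrogen shows C1-N4 at 1.46 Å at the path's start and a C1-N4 distance of 1.57 Å at the saddle. The computed saddle point gives that bond a C1-N4 bond order of 0.77.

The proton's old bond shows O5-H5 measuring 1.00 Å at the path's reactant end and an O5-H5 distance of 1.52 Å in the transition structure. It carries an O5-H5 bond order of 0.14.

The proton's new bond carries an H5-O9 bond order of 0.70. The same structure has H5-O9 of length 1.03 Å at the transition state, and the forecast of 1.15 Å for H5-O9 proved 0.12 Å too long. Zero-point energy is left out of the electronic energies, while a hydrogen moves in this step. A hydrogen bond that is not drawn joins a hydroxyl hydrogen that stays on its atom to O9 at all three points. At the end of this path the pyridine has left the carbon; a shallow tetrahedral adduct on the way is not ruled out at the reference level.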